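The question is which bonds change in the step `COc1ccc([C:5]#[CH:2])cc1.C1CO[BH:8]O1>>COc1ccc(/[CH:5]=[CH:2]/[B:8]2OCCO2)cc1`, and what margin belongs on the barrier of a further step of its class.

The step drawn here, read from left to right, is a hydroboration of an alkyne by a free monomeric borane, boron and hydrogen adding to one side over four centres.

On the alkyne, C5 carries a benzene ring with a methoxy group para to C5, and its partner C2 is the terminal carbon, which bears one hydrogen. C2 and C5 share the triple bond. The borane is a saturated five-membered ring built from one boron, two oxygens and two methylene carbons. The two oxygens are the ring neighbours of the boron, and the two methylene carbons link these oxygens to each other. B8 is that boron: it bears H8 as its third substituent and carries no formal charge. Neither molecule carries a formal charge anywhere.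

Two bonds form: C2-B8 joins the terminal carbon to boron, and C5-H8 joins the hydrogen from boron to the carbon that bears the benzene ring. One bond breaks, B8-H8. C2-C5, drawn triple in the alkyne, is drawn double in the product. What is new in the product is an alkene: C2 now bears the boron ring and its own hydrogen, C5 bears the benzene ring and the former H8, and the benzene ring and the boron stand trans across the double bond as drawn.

The class here is one where two molecules meet at the saddle point; the barriers stand above the separated molecules, and B3LYP-D3(BJ)/def2-SVP supplied energies, geometries and harmonic frequencies, for ideal gases at 298.15 K, 1 atm each. Zero-point energy, thermal enthalpy and entropy all change on the way up; the first two changes, and minus the temperature times the third, make the electronic barrier a free energy of activation. This step's barrier is 32.0 kcal/mol in electronic energy and 43.8 kcal/mol in free energy: a correction of +11.8 kcal/mol. The entropy term alone comes to +12.4 kcal/mol: at the saddle point two molecules move as one unit, and free motion has turned into vibration. In the 126 steps counted for this class the median correction is +12.8 kcal/mol, four in five from +11.2 kcal/mol to +14.2 kcal/mol; this step's correction lies inside that range. With only the electronic barrier of a further step in hand: add 12.8 kcal/mol, keep 1.6 kcal/mol as margin; at least four of five counted steps lay inside. This step's own sum, 44.8 kcal/mol, misses the computed 43.8 kcal/mol by 1.0 kcal/mol: inside the margin.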